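Four bonds are at stake in `C[C:3]1=[CH:10]C=[C:6]([N+](=O)[O-])[CH2:4][CH2:5]1.O=C1OC(=O)[CH:8]=[CH:9]1>>C[c:3]1[cH:10]c[c:6]([N+](=O)[O-])[cH:4][cH:5]1.O=C1OC(=O)[CH2:8][CH2:9]1`: H4-C9 and H5-C8 form, while H4-C4 and C5-H5 break. The step drawn here, read from left to right, is a transfer of two hydrogens from a dihydroarene to an alkene, drawn as one step.

On the left, `C[C:3]1=[CH:10]C=[C:6]([N+](=O)[O-])[CH2:4][CH2:5]1` has a six-membered ring in which C4 and C5 are neighbours, each carrying one of the hydrogens to be moved. C4 is bonded to C6, which bears the nitro group, and C5 is bonded to C3, which bears the methyl group. In `O=C1[CH:9]=[CH:8]C(=O)O1` the receiving atoms are C8 and C9, the two carbons of the double bond in a five-membered ring that also holds two carbonyl groups and a ring oxygen. On the right, the six-membered ring of `Cc1ccc([N+](=O)[O-])cc1` is a benzene ring, and C9-C8 drops to a single bond in `O=C1CCC(=O)O1`.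

The saddle point of this step and the minima on both sides were optimised at B3LYP-D3(BJ)/def2-SVP; every other level named below is a single point on those geometries. How high is the barrier at the geometry's own level? How far from that number does each other level stand? And what does each level give for the energy of the whole step? Here the level is B3LYP-D3(BJ)/def2-SVP in the gas phase, energies are told in electronic energy and a barrier is measured from the complex of the two partners, save where something else is named.

Take the other levels one name at a time. With B3LYP-D3(BJ)/def2-SVP as the reference, B3LYP/6-31G(d)//B3LYP-D3(BJ)/def2-SVP gives a barrier, counted from the complex of the two partners, that is 4.0 kcal/mol higher, in electronic energy in the gas phase. The next level carries the same basis set: with B3LYP-D3(BJ)/def2-SVP as the reference, B3LYP-D3(BJ)/6-31G(d)//B3LYP-D3(BJ)/def2-SVP gives a barrier, counted from the complex of the two partners, that is 2.6 kcal/mol higher, in electronic energy in the gas phase. Another functional comes next, on another basis set: with B3LYP-D3(BJ)/def2-SVP as the reference, PBE0-D3(BJ)/def2-TZVP//B3LYP-D3(BJ)/def2-SVP gives a barrier, counted from the complex of the two partners, that is 2.4 kcal/mol lower, in electronic energy in the gas phase. The last level carries a third functional: with B3LYP-D3(BJ)/def2-SVP as the reference, ωB97X-D/def2-TZVP//B3LYP-D3(BJ)/def2-SVP gives a barrier, counted from the complex of the two partners, that is 5.2 kcal/mol higher, in electronic energy in the gas phase.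

Now the barriers themselves. For the passage of H4 and H5 onto the double bond of the five-membered ring, the barrier in electronic energy above the complex of the two partners in the gas phase, always with the saddle point and the minima on both sides as optimised at B3LYP-D3(BJ)/def2-SVP, comes to 29.0 kcal/mol at B3LYP-D3(BJ)/def2-SVP, 33.0 kcal/mol at B3LYP/6-31G(d), 31.6 kcal/mol at B3LYP-D3(BJ)/6-31G(d), 26.6 kcal/mol at PBE0-D3(BJ)/def2-TZVP and 34.2 kcal/mol at ωB97X-D/def2-TZVP.

The energy of the whole step remains. The reference level has a reaction energy that comes to -35.2 kcal/mol between the minima at the two ends of the path, in electronic energy at B3LYP-D3(BJ)/def2-SVP in the gas phase. The first of the other levels gives a reaction energy that comes to -34.4 kcal/mol between the minima at the two ends of the path, in electronic energy at B3LYP/6-31G(d)//B3LYP-D3(BJ)/def2-SVP in the gas phase. The second has a reaction energy that comes to -34.9 kcal/mol between the minima at the two ends of the path, in electronic energy at B3LYP-D3(BJ)/6-31G(d)//B3LYP-D3(BJ)/def2-SVP in the gas phase. The third arrives at a reaction energy that comes to -34.9 kcal/mol between the minima at the two ends of the path, in electronic energy at PBE0-D3(BJ)/def2-TZVP//B3LYP-D3(BJ)/def2-SVP in the gas phase. The fourth gives a reaction energy that comes to -35.6 kcal/mol between the minima at the two ends of the path, in electronic energy at ωB97X-D/def2-TZVP//B3LYP-D3(BJ)/def2-SVP in the gas phase.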